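`C[n:2]1[n:6][n:4][c:1](-c2ccc(-c3ccccc3F)cc2)[n:7]1`

A: The reactant is a ring of five atoms, four nitrogens and one carbon, with a methyl group on N2 and an aryl group on C1, and the reaction reads `C[n:2]1[n:6][n:4][c:1](-c2ccc(-c3ccccc3F)cc2)[n:7]1>>C[N-:2][N+:7]#[C:1]c1ccc(-c2ccccc2F)cc1.[N:6]#[N:4]`.

B: What exactly is the aryl group on C1?

A: A phenyl ring, which carries at its para position a second phenyl ring, and that one has a fluorine ortho to the link between the two rings.

B: And what lies next to the two substituted ring atoms?

A: N2 has N6 and N7 as its ring neighbours, and C1 has N4 and N7. So N7 is bonded to both substituted atoms, while N6 and N4 are bonded to each other and carry no group at all.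

B: What stands on the right-hand side?

A: Two species. N6 and N4 leave as dinitrogen, drawn with a triple bond. The other product keeps the methyl group on N2, which bears a formal negative charge. N7 bears a formal positive charge, and a triple bond joins it to C1, which keeps the aryl group.

B: Which bonds have to go?

A: The two ring bonds that tie the dinitrogen unit to the rest: C1-N4 breaks and N2-N6 breaks.

B: Does any new connection appear?

A: None between atoms that were unbonded. Every pair of atoms bonded in the products is already bonded in the ring, and one molecule gives two.

B: How high is the barrier to that?

A: Each number in a solvent rests on single points at the gas-phase geometries, in electronic energy at B3LYP-D3(BJ)/def2-SVP, and is set against the gas phase; the barrier is counted from the minimum at the reactant end of the path; up to 0.5 kcal/mol counts as about the same. The calculation gives the loss of dinitrogen from the ring a barrier of 43.9 kcal/mol in the gas phase.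

B: In acetonitrile the conductor-like model raises the barrier by 3.3 kcal/mol and SMD raises it by 4.5 kcal/mol.

A: In toluene the conductor-like model raises the barrier by 1.9 kcal/mol and SMD raises it by 2.8 kcal/mol.

B: Of the two solvents in the conductor-like model, acetonitrile gives the higher barrier, by 1.4 kcal/mol.

A: By charge is meant the IAO charge. The labelled atoms are C1, N2, N4, N6 and N7, the atoms of the drawn ring; at them C1-N4 and N2-N6 break, and C1-N7 and N6-N4 become the triple bonds drawn in the products. The labelled atoms bear 0.50 e less charge, whatever its sign, at the transition state than at the reactant end of the path.

B: Take 100 steps computed alike whose labelled atoms bear over 0.10 e less charge, signs aside, at the transition state: acetonitrile in the conductor-like model lowers the barrier in 31 of them, leaves it about the same in 35 and raises it in 34; this step is among the 34 with the higher barrier; in SMD acetonitrile raises this step's barrier.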